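I look at the drawing before anything else: `O=[N+]([O-])c1cc[c:4](-[c:1]2[n:3][o:7][c:8](=O)[o:2]2)s1>>O=[C:8]=[O:7].O=[N+]([O-])c1cc[c:4]([N:3]=[C:1]=[O:2])s1`. As drawn, from left to right, this step is a loss of carbon dioxide from a dioxazolone to an isocyanate (the Lossen type). The forecaster thought the ring should collapse with its bond changes running together.

I read the structures for myself. The ring has five atoms: C1, N3, O7, C8 and O2. C8 carries the exocyclic oxygen. C1 carries the thiophene through C4, and the thiophene has a nitro group on its other carbon next to sulfur. I commit to the bookkeeping. C4-N3 forms. C4-C1 breaks, N3-O7 breaks and C8-O2 breaks. One bond forms and three break. C1-O2 rises to a double bond, and so does O7-C8. One product is carbon dioxide, and the other is the isocyanate on the thiophene.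

Back to the forecast. The forecaster reasoned that the thienyl group would migrate from C1 to N3 across a bridge. The forecaster argued that the barrier should be set mainly by breaking N3-O7 and C4-C1 in concert. It thought the nitro group would slow the shift somewhat, and it thought the sulfur would offset part of that. The forecaster pictured C4 bridged at the saddle point. The old C4-C1 bond should be stretched but largely present, and the new C4-N3 bond should be under way but long. The forecaster judged that breaking and making should stand level there, and it concluded that the transition state should be central.

I leave the forecast there and turn to the calculation. I begin with the migrating carbon and its old partner. The optimised reactant has C4-C1 measuring 1.44 Å at the reactant end of the path. At the saddle point I find C4-C1 measuring 1.51 Å at the transition state. The forecast of 1.66 Å for C4-C1 was 0.15 Å too long, which counts as a hit.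

The new bond is my next stop. The product has C4-N3 measuring 1.36 Å at the product end of the path. The saddle point has C4-N3 measuring 2.14 Å at the transition state. The forecast of 1.95 Å for C4-N3 was 0.19 Å too short.

Two ring bonds remain. For the one between nitrogen and oxygen, I take N3-O7 measuring 1.40 Å at the reactant end of the path and then N3-O7 measuring 1.90 Å at the transition state. The other ring bond has C8-O2 measuring 1.39 Å at the reactant end of the path and then C8-O2 measuring 2.22 Å at the transition state.

Is this a true saddle point? I check the mode. The structure has a single imaginary frequency of 356i cm-1. N3-O7 makes up 45% of the stretching of the four forming and breaking bonds in the imaginary mode, and C8-O2 makes up 36% of the stretching of the four forming and breaking bonds in the imaginary mode. C4-N3 makes up 19% of the stretching of the four forming and breaking bonds in the imaginary mode, and C4-C1 makes up 0% of the stretching of the four forming and breaking bonds in the imaginary mode.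

Lengths are settled, and I move to the electrons. The charges are IAO charges and the bond orders are of Wiberg's kind, in the IAO basis, at B3LYP-D3(BJ)/def2-SVP. The oxygen on C1 has a charge of -0.30 e on O2 at the reactant end of the path and then a charge of -0.47 e on O2 at the transition state. At the saddle point I read C4-C1 with a bond order of 0.89 and C4-N3 with a bond order of 0.16. The bond order of N3-O7 at the transition state, 0.37, is larger than that of C8-O2, 0.15. The two bonds bound for double character stand at C1-O2 with a bond order of 1.53 at the transition state and O7-C8 with a bond order of 1.68.

How far has each changing bond come? C8-O2 has made 84% of its change in bond order, and N3-O7 has made 63% of its change in bond order. C4-C1 has made 19% of its change in bond order, and C4-N3 has made 13% of its change in bond order. On average the four forming and breaking bonds stand at 45% of their change in bond order. The blind forecast that the transition state would be central holds: the transition state is central. The path runs in one stage.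

Only now do I ask about energy. Unless something else is named, an energy here is a free energy (harmonic, 1 M) at ωB97M-V/def2-TZVP on geometries from B3LYP-D3(BJ)/def2-SVP in the gas phase, and a barrier is counted from the reactant at its lowest located minimum. I take the whole step before its barrier. Between the two sides the calculation has a -50.7 kcal/mol reaction energy in free energy (harmonic, 1 M) between the separate, relaxed molecules of the two sides at ωB97M-V/def2-TZVP//B3LYP-D3(BJ)/def2-SVP in the gas phase.

How much does a surrounding medium move the climb? Going from the gas phase to the SMD (solvation model based on density) continuum model of acetonitrile at B3LYP-D3(BJ)/def2-SVP, in electronic energy, moves the barrier, counted from the reactant at its lowest located minimum, by 0.5 kcal/mol, which counts as about the same. Going from the gas phase to the SMD (solvation model based on density) continuum model of toluene at B3LYP-D3(BJ)/def2-SVP, in electronic energy, moves the barrier, counted from the reactant at its lowest located minimum, by 0.2 kcal/mol, which counts as about the same.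

One question is left, and it is the height of the barrier. In the calculation, with the saddle point and the minima on both sides kept as optimised at B3LYP-D3(BJ)/def2-SVP, the barrier in free energy (harmonic, 1 M) above the reactant at its lowest located minimum in the gas phase comes to 37.2 kcal/mol at B3LYP-D3(BJ)/def2-SVP, 44.4 kcal/mol at M06-2X/def2-TZVP, 44.8 kcal/mol at PBE0-D3(BJ)/def2-SVP, 42.4 kcal/mol at PBE0-D3(BJ)/def2-TZVP and 39.7 kcal/mol at ωB97M-V/def2-TZVP. The blind forecast of 33.0 kcal/mol for the barrier in free energy (harmonic, 1 M) above the reactant at its lowest located minimum at ωB97M-V/def2-TZVP//B3LYP-D3(BJ)/def2-SVP in the gas phase was 6.7 kcal/mol too low.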